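Looking at `CC(=O)[N-:8][N+:3](C)=[CH2:2].CO[C:9]#[CH:1]>>CO[C:9]1=[CH:1][N:8](C(C)=O)[N:3](C)[CH2:2]1`, which bonds have to be made and broken in this step?

Two bonds have to be made: C2-C9 and N8-C1 are new. The breaking is partial: C2-N3 drops to a single bond, and C9-C1 drops to a double bond. As drawn, from left to right, this step is a 1,3-dipolar cycloaddition of an azomethine imine to an alkyne.

Take the left-hand molecule, `[CH2:2]=[N+:3](C)[N-:8]C(C)=O`, and follow its chain of C2, N3 and N8. C2 is a methylene end, bearing two hydrogens and joined to N3 by a double bond. N3 bears a methyl group and carries the formal positive charge. N8 is joined to N3 by a single bond, carries the formal negative charge and bears an acetyl group through the carbonyl carbon. C2 and N8 are the two ends of this chain, and these are the atoms that take up the new bonds.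

Now the partner, `[CH:1]#[C:9]OC`, a terminal alkyne with its triple bond between C9 and C1. C9 bears a methoxy group through the oxygen, and C1 bears one hydrogen. The labels pair the atoms in one way: the methylene end C2 meets the methoxy-bearing C9, and the acetyl-bearing N8 meets the hydrogen-bearing C1.

In the product, `CO[C:9]1=[CH:1][N:8](C(C)=O)[N:3](C)[CH2:2]1`, a five-membered ring is new, closed by C2-C9 and N8-C1, with the two nitrogens side by side in it. The ring's one carbon-carbon double bond lies between C9 and C1, C2 is a ring methylene, and both formal charges are gone.

On geometries from B3LYP-D3(BJ)/def2-SVP throughout: electronic energies in the gas phase, with barriers from the separated molecules. From B3LYP/def2-SVP to B3LYP-D3(BJ)/def2-SVP this step's barrier goes from 14.7 kcal/mol to 8.2 kcal/mol: by -6.5 kcal/mol. Over 53 steps of the class, computed alike, that change has a median of -7.6 kcal/mol; its middle eight tenths run from -9.3 kcal/mol to -6.8 kcal/mol: this step lies over the upper end of that span. The barrier at B3LYP/def2-SVP with the class's median added came within 1.7 kcal/mol of the barrier at B3LYP-D3(BJ)/def2-SVP in eight of ten or more of these steps: allow for as much on a next step of the class. This step's own sum, 7.1 kcal/mol, misses its barrier at B3LYP-D3(BJ)/def2-SVP by 1.1 kcal/mol: within the allowance.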